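`c1ccc(Oc2ccc[c:9]([N+:5]#[C-:4])c2)cc1`

C9-C4 has to form and C9-N5 has to break in the reaction as drawn: `c1ccc(Oc2ccc[c:9]([N+:5]#[C-:4])c2)cc1>>c1ccc(Oc2ccc[c:9]([C:4]#[N:5])c2)cc1`. As drawn, from left to right, this step is a rearrangement of an isocyanide to a nitrile.

On the left stands a diaryl ether: an oxygen atom joins two benzene rings, and one of those rings carries an isocyano group at C9. One ring carbon, bearing a hydrogen, lies between C9 and the ring carbon that bears the oxygen, which places the two groups meta to each other. The other benzene ring has the oxygen as its one substituent. In the isocyano group the ring is attached through nitrogen: C9 is bonded to N5, N5 is joined to C4 by a triple bond, and C4 is the terminal atom. The drawing gives N5 a formal positive charge and C4 a formal negative charge. On the right stands a diaryl ether again, now with a cyano group at that ring position: C9 is bonded to C4, C4 is joined to N5 by a triple bond, and N5 is the terminal atom. Neither of these two atoms carries a formal charge in this drawing. C9 is a ring carbon on both sides, bonded to two further ring carbons. Both of these ring neighbours of C9 bear a hydrogen atom.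

By reaction energy is meant the difference between the reactant and the product, each at its lowest located minimum; the geometries come from B3LYP-D3(BJ)/def2-SVP and stay the same at both levels; all energies are electronic energies in the gas phase. This step's reaction energy reads -19.2 kcal/mol at B3LYP-D3(BJ)/def2-SVP and -19.7 kcal/mol at ωB97M-V/def2-TZVP, a shift of -0.5 kcal/mol. Over 192 counted steps of this class, the median shift is -0.5 kcal/mol and eight of ten fall between -0.6 kcal/mol and -0.3 kcal/mol; this step, one of those counted, lies inside that span. On a further step of the class, take 0.5 kcal/mol off the value at B3LYP-D3(BJ)/def2-SVP, and the result estimates its reaction energy at ωB97M-V/def2-TZVP, allowing 0.2 kcal/mol, as far as that span reaches from the median; what the margin covers is the shift's spread among the counted steps, not the error of either level. Worked on this step, -19.2 kcal/mol less 0.5 kcal/mol makes -19.7 kcal/mol: the value at ωB97M-V/def2-TZVP, to the tenth.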